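Begin at the reactant end of the path and trust nothing but the drawing: `Brc1ccc([N+:9](=[CH2:3])[CH-:10]/[CH:2]=[CH:6]\[CH3:8])cc1>>Brc1ccc([N:9]([CH3:3])/[CH:10]=[CH:2]\[CH:6]=[CH2:8])cc1`. On the left, N9 carries a formal positive charge and a benzene ring with bromine para to it. N9 is double-bonded to the methylene carbon C3 and single-bonded to C10, which bears a formal negative charge. From C10 the chain runs to C2, then by a drawn double bond to C6, then on to the methyl carbon C8, and H8 is one of the hydrogens on C8.

As drawn, from left to right, this step is a [1,6] shift of hydrogen from a methyl group, cis to the dipole on the far carbon of the vinyl group, to the methylene end of a vinyl azomethine ylide, giving an N-methyl-1-aminodiene.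

Now read the two sides against each other, atom by atom. On the right, the former H8 is bonded to C3, which is now a methyl group on N9, and N9 carries no formal charge. C8 is now the methylene end of a diene. H8-C8 breaks. H8-C3 forms. The skeleton changes as well: N9-C3 drops to a single bond, C8-C6 rises to a double bond, C6-C2 drops to a single bond and C2-C10 rises to a double bond. That much is bookkeeping, and a sceptic grants it freely. Distances and energies have to come from the calculation.

Unless the sentence names something else, read every energy as electronic energy at B3LYP-D3(BJ)/def2-SVP in the gas phase and every barrier as measured from the minimum at the reactant end of the path. Here by bond order is meant the Wiberg bond order in the IAO basis.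

Take H8 at the opening of the stretch in which the bonds change: how far is it from C3, and how far from C8? In the calculation, at 2% of the stretch of the path in which the bonds change, the electronic energy at B3LYP-D3(BJ)/def2-SVP in the gas phase is 0.9 kcal/mol above the minimum at the reactant end of the path, with H8-C3 at 1.93 Å (bond order 0.10), H8-C8 at 1.13 Å (0.84).

Where does the transition state lie? The transition state lies at 32% of the stretch of the path in which the bonds change.

How high does it stand? The calculation finds a barrier that comes to 2.5 kcal/mol above the minimum at the reactant end of the path, in electronic energy at B3LYP-D3(BJ)/def2-SVP in the gas phase. Beside that barrier stands a barrier that comes to 5.0 kcal/mol above the minimum at the reactant end of the path, in electronic energy at ωB97M-V/def2-TZVP//B3LYP-D3(BJ)/def2-SVP in the gas phase.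

And how far have H8-C3 and H8-C8 changed at that saddle point? At the transition state the two forming and breaking bonds stand, on average, at 29% of their change in bond order; under 40% counts as early and over 60% as late, so it is early; the per cent of the stretch measures something else, the place on the way. The path runs in one stage.

Past the transition state, which carbon holds H8, C3 or C8? On the computed path, at 75% of the stretch of the path in which the bonds change, the electronic energy at B3LYP-D3(BJ)/def2-SVP in the gas phase is 17.2 kcal/mol below the minimum at the reactant end of the path, with H8-C3 at 1.11 Å (bond order 0.86), H8-C8 at 1.82 Å (0.08). The path goes on beyond the point at 75% of that stretch: the energy there is still 9.0 kcal/mol above the minimum at the product end of the path. For the step as drawn, the calculation gives a -26.2 kcal/mol reaction energy between the minima at the two ends of the path, in electronic energy at B3LYP-D3(BJ)/def2-SVP in the gas phase.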